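How far along its path does the saddle point of this step lie, and does the step go with the others of its kind?

Start with what the drawing carries at the reacting atoms: `[CH:9]#[N+:2][NH-:8].CCOC(=O)[C:7]#[CH:4]>>CCOC(=O)[c:7]1[nH:8][n:2][cH:9][cH:4]1`. On the left stands a chain of three heavy atoms, C9, N2 and N8. C9 is one end of the chain; it bears one hydrogen, and a triple bond joins it to N2. N2 bears neither a hydrogen nor a group, and it carries the formal positive charge. N8, at the other end, is joined to N2 by a single bond, bears one hydrogen and carries the formal negative charge. So no carbon group sits on any of these three atoms, and the two formal charges cancel. The other molecule holds a triple bond between C7 and C4. C4 is the open end of that triple bond and bears one hydrogen. C7 bears the ethyl ester group, attached through its carbonyl carbon, and the two oxygens and the ethyl group stand beyond that carbon.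

The step drawn here, read from left to right, is a 1,3-dipolar cycloaddition of a nitrile imine to an alkyne.

Two bonds form, and they join the two ends of the chain to the two carbons of the alkyne. C9-C4 forms between the two carbons that bear hydrogen. N8-C7 forms between the nitrogen that bears hydrogen and the carbon that bears the ester group. No bond is drawn as breaking, and no hydrogen moves: C9, C4 and N8 each keep the hydrogen they bear on the left. At the saddle point the reacting atoms form a ring of five atoms.

On the right, all ten heavy atoms of the two molecules stand in one product. Going round its ring, C7 is bonded to N8, N8 to N2, N2 to C9, C9 to C4, and C4 back to C7. Written with localised bonds, this ring has double bonds at C9-N2 and C4-C7, and each of these two is a triple bond on the left. The product carries no formal charge. The ester group stays on C7, so in the product it stands next to N8 on one side and C4 on the other.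

Energies are electronic, at B3LYP-D3(BJ)/def2-SVP in the gas phase, counted from the complex of the two partners; how far a bond has come means the share made of its change in Wiberg bond order between the path's two ends. The step has a barrier of 9.9 kcal/mol and a reaction energy of -110.6 kcal/mol. At the saddle point C9-C4 measures 2.26 Å (bond order 0.27) and N8-C7 measures 2.50 Å (bond order 0.16). 16%: so far, on the mean, the two forming bonds have come at the saddle point; over 149 steps of the class, computed alike, the median is 15%, and the middle eight tenths run from 13% to 17%: this step lies at the upper edge of that span, within a point of its end. Of these steps the half with a reaction energy of -107.9 kcal/mol or under has its saddle points at a median of 14%, the other half at 16%: 2 points apart, the more downhill half the less far along, but step by step the tie is weak (a correlation of +0.44 between reaction energy and progress; under +0.50): in this class the two halves do not part clearly; this step is of the more downhill half. Three classes computed alike, in the order of their median reaction energies, each with that median and with the median of how far the bonds have come at its saddle points: this step's own class, 149 steps: -107.9 kcal/mol, 15%; 251 steps of the kind a [2+2] cycloaddition of two ketenes to a 4-alkylidene beta-lactone (the diketene type): -30.8 kcal/mol, 33%; 128 steps of the kind a loss of dihydrogen from a five-membered ring (a 1,4-elimination across the ring): +10.1 kcal/mol, 47%. In this step's class the bonds have come within 2 points of the class's median in eight of ten or more of the steps: so much to allow for on a next step of the class.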